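`N[C:12](=O)[OH:1].C=[C:9]=[CH:14]C>>C=[C:9]([C:12](N)=O)[CH:14](C)[OH:1]` is the first reaction of this case, and `C[C:7](=[O:5])[CH:6](C)[CH:8](N)N.[OH2:4]>>C[C:7]([OH:5])([CH:8](N)N)[CH:6](C)[OH:4]` is the second. Between the carbamic acid that meets an allene and the ketone that meets water, do the barriers keep the distance they have in electronic energy once each is told as a free energy?

Start with the carbamic acid, `N[C:12](=O)[OH:1]`. One carbon, C12, carries an amino group, a carbonyl oxygen and a hydroxyl group, and the oxygen of that hydroxyl group is O1. Its partner, the allene `C=[C:9]=[CH:14]C`, has three carbons joined in a row by two double bonds: a methylene end, the middle carbon C9, and C14, which bears a methyl group and a hydrogen. The product, `C=[C:9]([C:12](N)=O)[CH:14](C)[OH:1]`, carries an amide group and a hydroxyl group. The amide group stands on C9, with the methylene end still doubly bonded to that carbon, and the hydroxyl group stands on C14, which also keeps its methyl group.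

Two bonds form in this step, C9-C12 and C14-O1, and one breaks, C12-O1. C14-C9 drops to a single bond. The hydroxyl group has thus left C12 for C14, with its hydrogen still on O1, while C12, with its amino group and carbonyl oxygen, is now bound to C9. In the transition state the reacting atoms form a ring of four atoms. What stands at the end and not at the start is a carbon-carbon bond between the acid's carbon and the allene's middle carbon, and a carbon-oxygen bond at the allene's methyl-bearing end. The product keeps one carbon-carbon double bond where the allene had two.

The second reaction starts from the ketone `C[C:7](=[O:5])[CH:6](C)[CH:8](N)N` and water, `[OH2:4]`. The carbonyl carbon C7 bears the oxygen O5 and a methyl group. Its neighbour C6 carries a methyl group and a hydrogen and is joined to C8, and C8 in turn bears two amino groups and a hydrogen. Water brings O4 and the hydrogen H4 on it. The product, `C[C:7]([OH:5])([CH:8](N)N)[CH:6](C)[OH:4]`, carries two hydroxyl groups on neighbouring carbons. One of them is O5 on C7, now with H4 on it; the other is O4 on C6. C8, with both its amino groups, now stands on C7.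

Three bonds form in this step, C7-C8, C6-O4 and O5-H4, and two break, C8-C6 and O4-H4. C7-O5 drops to a single bond. The carbon with the amino groups has thus moved from C6 to C7, the oxygen of water has taken its place at C6, and H4 has passed from O4 to O5. The other hydrogen of water stays on O4. In the transition state the reacting atoms form a ring of six atoms. The carbonyl group of the ketone is gone, and a tertiary alcohol and a secondary alcohol stand in its place.

The drawings have some common ground. In both reactions an oxygen ends on a carbon that bears a methyl group and a hydrogen, and in both a new carbon-carbon bond appears at a carbon that was doubly bonded at the start. The amino groups ride along in both, and none of their bonds change. The differences are many. In the first reaction the new carbon-carbon bond joins the acid to the allene; in the second it joins two carbons of the ketone itself. The first product keeps a carbon-carbon double bond and a carbonyl group, and the second product has neither. The first reaction breaks a carbon-oxygen bond, the second a carbon-carbon bond and a bond to hydrogen.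

Side by side in the drawings, one or more of the bonds that form or break in the second reaction end at a hydrogen atom, in the first reaction none does; both start from two molecules and end as one; the two are paired because their electronic barriers lie within 5.0 kcal/mol, their heavy atoms within three, they share no molecule and are not of one class.

All barriers here stand at ωB97M-V/def2-TZVP on geometries from B3LYP-D3(BJ)/def2-SVP in the gas phase; each barrier is counted from the separated molecules. Zero-point and thermal terms come from a frequency calculation at B3LYP-D3(BJ)/def2-SVP, at 298.15 K.

The first reaction's barrier in kcal/mol: electronic energy 61.5; with zero-point energy 61.8; enthalpy 60.8; free energy (harmonic, 1 atm) 75.1; free energy (low modes after Grimme, 1 M) 73.2. The second reaction's barrier in kcal/mol: electronic energy 65.5; with zero-point energy 65.6; enthalpy 64.2; free energy (harmonic, 1 atm) 76.1; free energy (low modes after Grimme, 1 M) 74.0.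

At 298.15 K a move of the standard state from 1 atm to 1 M takes 1.9 kcal/mol (RT ln 24.46) off both free-energy barriers: two molecules become one saddle point in each reaction. Apart from the standard state, the last step moves the first reaction's barrier by about +0.1 and the second's by about -0.2 kcal/mol: the low modes' treatment after Grimme.

In electronic energy the second reaction's barrier is the higher by 4.0 kcal/mol; in free energy (low modes after Grimme, 1 M) the two lie within 1.0 kcal/mol of each other: the gap has closed to within that mark. Step by step, the first reaction's barrier less the second's changes by +0.2 with zero-point energy, by +0.4 on the way to enthalpy, by +2.4 on the way to free energy and by +0.2 kcal/mol in the last step: together +3.2 kcal/mol, from -4.0 kcal/mol in electronic energy to -0.8 kcal/mol in free energy (low modes after Grimme, 1 M); a plus raises the first reaction's barrier against the second's. No other step moves the gap as far as the step to free energy does; in 42 of every 100 pairs of this kind (a hydrogen at the changing bonds in one reaction alone; both from two molecules to one) chosen as this one is, computed alike, in which one step leads at all, the same step leads. Going from enthalpy to free energy (harmonic, 1 atm) moves the first reaction's barrier by +14.3 and the second reaction's by +11.9 kcal/mol: the first reaction's step is the higher by 2.4 kcal/mol. The first reaction: translation +10.8, rotation +5.8, vibrations -2.3 kcal/mol: together the step of +14.3 kcal/mol from enthalpy to free energy (harmonic, 1 atm). The second reaction: translation +10.2, rotation +2.9, vibrations -1.2 kcal/mol: together the step of +11.9 kcal/mol from enthalpy to free energy (harmonic, 1 atm). The gap between the two steps comes from the motion of whole molecules (translation and rotation), 3.5 kcal/mol; 1.1 kcal/mol of it is taken back by the vibrations; the larger of the two differences comes from the motion of whole molecules in 82 of 100 pairs of this kind in which this step leads. This pair's two zero-point steps are about the same; in 67 of 100 pairs of this kind the zero-point step is the lower where a hydrogen is among the atoms whose bonds form or break; this share is counted over all pairs of the kind, and asks only which zero-point step is the lower.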